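How far along its path does the saddle point of `C[N-:1][N+:7]#[C:9]C(F)(F)F.CS[C:6]#[C:8]C>>CS[c:6]1[n:1](C)[n:7][c:9](C(F)(F)F)[c:8]1C` lie, and does this step go with its class?

Take the bonds one at a time. Two bonds have to be made, C9-C8 and N1-C6, and none has to be broken outright. C9-N7 is a triple bond in the reactant `C[N-:1][N+:7]#[C:9]C(F)(F)F`, and C8-C6 is a triple bond in the reactant `CS[C:6]#[C:8]C`. In the product, `CS[c:6]1[n:1](C)[n:7][c:9](C(F)(F)F)[c:8]1C`, drawn with localised bonds, each of these two drops to a double bond. N7-N1 joins the same two nitrogens at both ends of the step. As drawn, from left to right, this step is a 1,3-dipolar cycloaddition of a nitrile imine to an alkyne.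

Now walk along the reacting atoms and see what each one carries. In `C[N-:1][N+:7]#[C:9]C(F)(F)F` three atoms stand in a row: N1, N7 and C9. N1 bears a methyl group and the formal negative charge. N7, in the middle, bears the formal positive charge and no substituent. C9, at the other end of the row, bears the trifluoromethyl group, with its three fluorines on the carbon attached to C9. In `C[C:8]#[C:6]SC` the two reacting atoms are the alkyne carbons C6 and C8. C6 bears a methylthio group, joined through sulfur. C8 bears a methyl group. Neither alkyne carbon bears hydrogen.

Now pair the ends. C9 of the row bonds to C8 of the alkyne, and N1 of the row bonds to C6. The carbon bearing the trifluoromethyl group becomes the neighbour of the carbon bearing the methyl group, and the nitrogen bearing its methyl group becomes the neighbour of the carbon bearing the methylthio group.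

The product `CS[c:6]1[c:8](C)[c:9](C(F)(F)F)[n:7][n:1]1C` holds a ring running N1, N7, C9, C8, C6 and back to N1. All four substituents stay where they were: methyl on N1, trifluoromethyl on C9, methyl on C8, methylthio on C6. N7 stays bare of substituents, and the formal charges of `C[N-:1][N+:7]#[C:9]C(F)(F)F` are gone from the drawing. At the saddle point the reacting atoms form a ring of five atoms. How far have C9-C8 and N1-C6 come at that point?

A bond's progress is the share made of its change in Wiberg bond order from end to end of the path; the energies, electronic, in the gas phase, at B3LYP-D3(BJ)/def2-SVP, count from the complex of the two partners. The step has a barrier of 12.0 kcal/mol and a reaction energy of -107.4 kcal/mol. The saddle point has C9-C8 at 2.32 Å (bond order 0.22) and N1-C6 at 2.54 Å (bond order 0.16). There the two forming bonds have come 15% of their way on the mean; in its class, 149 steps computed alike, the median is 15% and eight of ten lie between 13% and 17%: this step lies inside that span. Of these steps the half with a reaction energy of -107.9 kcal/mol or under has its saddle points at a median of 14%, the other half at 16%: 2 points apart, the more downhill half the less far along, but step by step the tie is weak (a correlation of +0.44 between reaction energy and progress; under +0.50): in this class the two halves do not part clearly; this step is of the less downhill half. The 87 classes computed alike, cut in three by their median reaction energies: in the most downhill third (-107.9 kcal/mol to -31.5 kcal/mol) the classes' saddle points lie at a median of 27%, in the middle third at 39%, in the third at the uphill end (-9.5 kcal/mol to +39.7 kcal/mol) at 51%; this step's class, at -107.9 kcal/mol, is of the first third; for related steps textbooks know this direction, the more downhill the earlier the saddle point, as the Hammond postulate. In this step's class the bonds have come within 2 points of the class's median in eight of ten or more of the steps: so much to allow for on a next step of the class.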